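`COC(=O)C[N+:2](=[CH2:9])[O-:5].FC(F)(F)[C:6]#[CH:7]`

Notes to self on this ring closure. Start with N2, which carries three groups and bears a formal positive charge: O5, which bears a formal negative charge; C9, a methylene end joined to N2 by a double bond; and a methylene arm leading to a methyl ester. So this partner is a nitrone, with N2 in the middle and C9 and O5 as its two ends. On the other partner, C6 and C7 are joined by a triple bond. C6 carries the trifluoromethyl group and C7 carries a hydrogen.

The reaction as drawn: `COC(=O)C[N+:2](=[CH2:9])[O-:5].FC(F)(F)[C:6]#[CH:7]>>COC(=O)C[N:2]1[CH2:9][C:6](C(F)(F)F)=[CH:7][O:5]1`

Now walk through the labels. C9-C6 forms, and O5-C7 forms, so two bonds form and both ends of the nitrone are tied to the alkyne. C9-N2 drops to a single bond. C6-C7 drops to a double bond, and that double bond stays in the product ring. N2 and O5 bear no formal charge in the product.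

The product ring has five atoms, in this order: N2, C9, C6, C7, O5, and back to N2. Look at where the groups land. The trifluoromethyl group stands on C6, right next to the ring methylene C9. The hydrogen-bearing C7 is bonded to O5. The ester arm stays on N2, outside the ring, and no bond in it changes. The trifluoromethyl group likewise keeps all its bonds.

At the saddle point the reacting atoms form a ring of five atoms: N2, C9, C6, C7 and O5.

Energies are electronic, at B3LYP-D3(BJ)/def2-SVP; the barrier is counted from the complex of the two partners; each number in a solvent rests on single points at the gas-phase geometries and is set against the gas phase; 0.5 kcal/mol or less counts as about the same. For this closure the calculation gives a barrier of 9.1 kcal/mol in the gas phase. For acetonitrile, the conductor-like model raises the barrier by 0.4 kcal/mol; SMD lowers it by 0.1 kcal/mol: both count as about the same as in the gas phase. For toluene, the conductor-like model raises the barrier by 0.2 kcal/mol; SMD leaves it unchanged to the tenth of a kcal/mol: both count as about the same as in the gas phase. Acetonitrile and toluene leave the barrier about where the other does, 0.2 kcal/mol apart, both in the conductor-like model. Charges are IAO charges. The labelled atoms are N2, O5 and C9 in the nitrone and C6 and C7 in the alkyne: C9-C6 and O5-C7 are the new bonds, C9-N2 drops to a single bond, C6-C7 drops to a double bond, and N2-O5 is drawn single on both sides. The labelled atoms bear 0.21 e less charge, whatever its sign, at the transition state than at the reactant end of the path. Of every 100 steps computed alike whose labelled atoms bear over 0.10 e less charge, signs aside, at the transition state, acetonitrile in the conductor-like model lowers the barrier in 31, leaves it about the same in 36 and raises it in 33: this step is one of the 36 with about the same barrier; in SMD acetonitrile leaves this step's barrier about the same.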